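I start with what is drawn: `Fc1ccc([N:1]=[N+:3]=[N-:8])cc1.[CH2:2]=[CH2:6]>>Fc1ccc([N:1]2[N:3]=[N:8][CH2:6][CH2:2]2)cc1`. On the azide side, N1 carries the fluorophenyl ring, and the fluorine stands para to that nitrogen. N3 sits in the middle of the chain. N8 is the bare end, with no substituent. On the other side, C2 and C6 are the two methylene ends of ethylene, and each bears only hydrogens. I mark the new bonds. N1-C2 forms, and N8-C6 forms. That closes a five-membered ring of N1, N3, N8, C6 and C2. N1-N3 drops to a single bond, and so does C2-C6. As drawn, N3 and N8 share a double bond in the ring. As drawn, from left to right, this step is a 1,3-dipolar cycloaddition of an azide to an alkene.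

What would the structures alone lead someone to? The forecaster reasoned that ethylene carries no activating substituent. It judged the net effect of the fluorophenyl group on the azide to be small. The barrier should then be that of an unactivated azide and alkene in the gas phase. The forecaster argued that turning one carbon-carbon pi bond and one azide pi bond into two new nitrogen-carbon sigma bonds would be clearly favourable. It expected the loss of delocalization along the linear azide to temper that gain.

I commit to the numbers now. The level is ωB97M-V/def2-TZVP//B3LYP-D3(BJ)/def2-SVP in the gas phase, the energies are given in electronic energy and a barrier is counted from the separated molecules, unless something else is named. How high is the climb? The calculation gives a barrier that comes to 19.1 kcal/mol in electronic energy above the separated molecules at ωB97M-V/def2-TZVP//B3LYP-D3(BJ)/def2-SVP in the gas phase. The blind forecast of 21.0 kcal/mol for the barrier in electronic energy above the separated molecules at ωB97M-V/def2-TZVP//B3LYP-D3(BJ)/def2-SVP in the gas phase proved 1.9 kcal/mol too high, which counts as a hit.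

Next I keep the structures and change the method. Level after level on the same structures (the saddle point and the minima on both sides, from B3LYP-D3(BJ)/def2-SVP), the barrier in electronic energy above the separated molecules in the gas phase reads 13.1 kcal/mol at B3LYP-D3(BJ)/def2-SVP, 16.0 kcal/mol at M06-2X/6-31G(d), 12.7 kcal/mol at PBE0-D3(BJ)/def2-SVP and 19.1 kcal/mol at ωB97M-V/def2-TZVP. I check each against the level of the geometry. In electronic energy in the gas phase, the change from B3LYP-D3(BJ)/def2-SVP to M06-2X/6-31G(d)//B3LYP-D3(BJ)/def2-SVP raises the barrier, counted from the separated molecules, by 2.9 kcal/mol. Taking the remaining comparison, in electronic energy in the gas phase, the change from B3LYP-D3(BJ)/def2-SVP to PBE0-D3(BJ)/def2-SVP//B3LYP-D3(BJ)/def2-SVP moves the barrier, counted from the separated molecules, by 0.4 kcal/mol: the two values count as about the same.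

Last I leave the gas phase, with two models for each solvent. The barrier, counted from the separated molecules, moves by 0.8 kcal/mol on the way from the gas phase into a conductor-like polarizable continuum model of acetonitrile, at B3LYP-D3(BJ)/def2-SVP, in electronic energy: the two values count as about the same. With the second model of that solvent, the barrier, counted from the separated molecules, moves by 1.0 kcal/mol on the way from the gas phase into the SMD (solvation model based on density) continuum model of acetonitrile, at B3LYP-D3(BJ)/def2-SVP, in electronic energy: the two values count as about the same. Now the other solvent. The barrier, counted from the separated molecules, moves by 0.5 kcal/mol on the way from the gas phase into a conductor-like polarizable continuum model of toluene, at B3LYP-D3(BJ)/def2-SVP, in electronic energy: the two values count as about the same. With its second model, the barrier, counted from the separated molecules, falls by 1.3 kcal/mol on the way from the gas phase into the SMD (solvation model based on density) continuum model of toluene, at B3LYP-D3(BJ)/def2-SVP, in electronic energy.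

Where does the step lead? The path ends with a reaction energy of -28.1 kcal/mol in electronic energy between the minima at the two ends of the path at ωB97M-V/def2-TZVP//B3LYP-D3(BJ)/def2-SVP in the gas phase. I also get a reaction energy of -25.2 kcal/mol in electronic energy between the minima at the two ends of the path at B3LYP-D3(BJ)/def2-SVP in the gas phase. I finally get a reaction energy of -31.0 kcal/mol in electronic energy between the separate, relaxed molecules of the two sides at ωB97M-V/def2-TZVP//B3LYP-D3(BJ)/def2-SVP in the gas phase. The blind forecast of -30.0 kcal/mol for the reaction energy in electronic energy between the separate, relaxed molecules of the two sides at ωB97M-V/def2-TZVP//B3LYP-D3(BJ)/def2-SVP in the gas phase proved 1.0 kcal/mol too high, which counts as a hit.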